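`c1ccc(C[C@H:5]2[CH:4]=[CH:1][CH2:6]2)cc1>>c1ccc(C/[CH:5]=[CH:4]/[CH:1]=[CH2:6])cc1`

`NC(=O)[C@@H:5]1[CH:4]=[CH:1][CH2:6]1>>NC(=O)/[CH:5]=[CH:4]/[CH:1]=[CH2:6]`

One class holds both reactions shown: taken from left to right as drawn, either one is an electrocyclic ring opening of a cyclobutene.

The single change between the two structures is the group on C5: a benzyl group in the benzyl member, a carbamoyl group in the carbamoyl member. In the benzyl member a methylene carbon links the phenyl ring to C5; in the carbamoyl member the carbonyl carbon, which also bears the oxygen and the nitrogen, is itself bonded to C5. The left-hand side of each reaction is a substituted cyclobutene, a four-membered ring. Its ring atoms run C1, C4, C5, C6, with the double bond at C4-C1. The right-hand side is an open-chain diene with the carbon chain C5, C4, C1, C6. In both members C5-C6 breaks and the ring is gone; C5-C4 rises to a double bond, C1-C6 rises to a double bond, and C4-C1 drops to a single bond. On the left-hand side the changed group sits on C5, an end of the bond that breaks. On the right-hand side it sits on the same atom, now one end of the diene, and C6 at the other end carries hydrogens alone.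

Lower means further towards the negative; at 1.0 kcal/mol or less apart, two reaction energies are too close to call; structures are not part of the comparison: reactants and products are the gas-phase ones in both media; only the medium changes; the reaction energies stay electronic and at B3LYP-D3(BJ)/def2-SVP; one definition serves both members: right-hand side less left-hand side, taken between the reactant and the product, each at its lowest located minimum.

The reaction energies in the gas phase are -12.9 kcal/mol (the benzyl member) and -15.3 kcal/mol (the carbamoyl member); the two differ by 2.4 kcal/mol, with the carbamoyl member the lower.

In a conductor-like polarizable continuum model of acetonitrile, -13.7 kcal/mol is computed as the reaction energy of the benzyl member, -16.7 kcal/mol as that of the carbamoyl member; the two differ by 3.0 kcal/mol, with the carbamoyl member the lower.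

On paper, the carbamoyl member's reaction forwards and the benzyl member's backwards add up to an exchange, whose energy is the carbamoyl member's reaction energy less the benzyl member's.

The shifts from the gas phase to the conductor-like model of acetonitrile are -0.8 kcal/mol (the benzyl member) and -1.4 kcal/mol (the carbamoyl member): the difference goes from -2.4 kcal/mol to -3.0 kcal/mol, a change of 0.6 kcal/mol.

The count for this class covers 177 pairs built from 120 reactions: by size, reaction energies shift by 0.6 kcal/mol in the median and differences change by 0.3 kcal/mol; eight in ten differences change by no more than 0.7 kcal/mol; a lower member is named in the gas phase in 114 pairs; in the conductor-like model of acetonitrile that member stays lower in 107, gives way in none, and the call is too close in 7; this pair is part of that count.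

In the case of one more pair from this class, take the difference in the conductor-like model of acetonitrile to be its value in the gas phase: within 0.7 kcal/mol of that value eight times out of ten; of the 114 ranked pairs the ranking survives in 107; one reaction energy alone shifts by 0.6 kcal/mol in the median, at least double the 0.3 kcal/mol of a difference; the accuracy of the continuum model is not what these counts test.

For this pair the rule is off by 0.6 kcal/mol, a miss within the 0.7 kcal/mol that covers eight pairs in ten; in the gas phase as in the conductor-like model of acetonitrile, the lower reaction energy belongs to the carbamoyl member.

How often such an estimate holds was counted on some computed cases of the class; for further cases it may hold less often.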